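`[CH2:6]=[O+:7][O-:2].C[C:8](C)=[CH:5]C=O>>C[C:8]1(C)[O:2][O:7][CH2:6][C@@H:5]1C=O`

`[CH2:6]=[O+:7][O-:2].CC(=O)O[CH:5]=[C:8](C)C>>CC(=O)O[C@@H:5]1[CH2:6][O:7][O:2][C:8]1(C)C`

The two reactions shown share their class: either one, taken from left to right as drawn, is a 1,3-dipolar cycloaddition of a carbonyl oxide to an alkene.

Single swap between the two structures: the formyl member carries a formyl group on C5, the acetoxy member an acetoxy group there, bound to C5 through its ester oxygen. Left-hand side of each member: two separate molecules. One is the carbonyl oxide, the same in both, with the methylene carbon C6, the positively charged middle oxygen O7 and the negatively charged end oxygen O2. The other is the alkene with its double bond between C5 and C8; C8 has two methyl groups, C5 has one hydrogen and the swapped group. Right-hand side of each member: one neutral molecule with a ring of five atoms, in the order C5, C6, O7, O2, C8. New on the right, for both members: C6-C5 forms, and O2-C8 forms, which closes the ring. C6-O7 drops to a single bond, and C5-C8 drops to a single bond. No bond is gone entirely, and the formal charges on O7 and O2 are gone. The swapped group sits directly on C5 on both sides, so on an atom whose bonds change: an alkene carbon on the left, a ring carbon on the right.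

Reactants and products keep the structures optimised at B3LYP-D3(BJ)/def2-SVP, where their harmonic frequencies are computed as well; the reaction energies compared come from the single level B3LYP-D3(BJ)/def2-SVP, for the gas phase; which member has the lower, that is the more negative, reaction energy is said only for differences above 1.0 kcal/mol; either member's reaction energy is a difference between the separate, relaxed molecules of the two sides: right-hand side less left-hand side; in the free energies the temperature is 298.15 K and each molecule is an ideal gas at 1 atm; a product that is one molecule has less free motion than the two reactants had, and only the free energy counts that loss of entropy.

The reaction energies in electronic energy are -63.8 kcal/mol (the formyl member) and -69.1 kcal/mol (the acetoxy member): the acetoxy member is lower in reaction energy by 5.3 kcal/mol.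

For the reaction energy in free energy the calculation returns -45.7 kcal/mol for the formyl member and -50.5 kcal/mol for the acetoxy member, so that the acetoxy member lies 4.8 kcal/mol lower.

The acetoxy member's reaction energy less the formyl member's equals the energy of an exchange on paper, in which the acetoxy member's reaction runs forwards and the formyl member's backwards.

The step from electronic energy to free energy changes the reaction energy of the formyl member by +18.1 kcal/mol and that of the acetoxy member by +18.6 kcal/mol; the difference between the two changes by 0.5 kcal/mol, from -5.3 kcal/mol to -4.8 kcal/mol.

In this class, where 196 pairs of 175 reactions are counted, this change of the kind of energy shifts a reaction energy by 17.9 kcal/mol and the difference within a pair by 0.4 kcal/mol, median sizes; in eight pairs out of ten the difference changes by at most 0.8 kcal/mol; of 136 pairs with a lower member in electronic energy, that member is still the lower in free energy in 121, the other one in none, and the call is too close in 15; this pair is part of that count.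

Looking ahead to the next pair of this class, estimate the difference in free energy by the one in electronic energy; eight times out of ten the two lie within 0.8 kcal/mol; the ranking is kept in 121 of 136 ranked pairs; single reaction energies are shifted at least twice as much, 17.9 kcal/mol against 0.4 kcal/mol in the median; the accuracy of the harmonic treatment is not what these counts test.

This pair's own difference changes by 0.5 kcal/mol between the two settings, within the rule's 0.8 kcal/mol; in electronic energy as in free energy, the lower reaction energy belongs to the acetoxy member.

How often such an estimate holds was counted on some computed cases of the class; for further cases it may hold less often.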